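`C/[N:7]=[N+:6](\C)[N-:1]C(=O)C(F)(F)F.CC[C:9]#[C:2]C`

Both reactions start from the same partner, `C/[N:7]=[N+:6](\C)[N-:1]C(=O)C(F)(F)F`, a chain of three nitrogen atoms. N7 bears a methyl group, N6 bears a methyl group and the formal positive charge, and N1 bears the trifluoroacetyl group and the formal negative charge. Each alkyne has a methyl group on C2. Two bonds form, N7-C2 and N1-C9, and the ring that closes has five atoms: N7, N6, N1, C9 and C2. The drawn product keeps a double bond between C2 and C9, and the double bond between N6 and N7 becomes a single bond.

What differs is the group on C9: ethyl in `C[C:2]#[C:9]CC`, oxazol-2-yl in `C[C:2]#[C:9]c1ncco1`. Ethyl is an open chain of two carbons. The oxazol-2-yl group is a ring of five atoms, joined to C9 through the carbon between its oxygen and its nitrogen. The group therefore sits directly on an atom that takes up a new bond. How high is the barrier with each group? Does the change at C9 reach only the new bond at that carbon, or also the one at the far end of the alkyne? Where does the charge sit on the reacting atoms?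

Throughout, energies are given in electronic energy at ωB97M-V/def2-TZVP//B3LYP-D3(BJ)/def2-SVP in the gas phase, unless something else is named, and a barrier is counted from the complex of the two partners. In the calculation, from the ethyl member to the oxazol-2-yl member the barrier in electronic energy above the complex of the two partners at ωB97M-V/def2-TZVP//B3LYP-D3(BJ)/def2-SVP in the gas phase goes up by 8.5 kcal/mol, from 18.7 kcal/mol to 27.2 kcal/mol.

For the transition states, by bond order is meant the Wiberg bond order in the IAO basis, by charge the IAO charge, at B3LYP-D3(BJ)/def2-SVP. As to their position on the path, the transition state is early in both members. The new bond at the carbon that carries the group is the one to ask about next. How far has N1-C9 come? Computed values answer for each member: N1-C9 stands at 29% of its change in bond order at the transition state of the ethyl member, and N1-C9 stands at 24% of its change in bond order at the transition state of the oxazol-2-yl member. Then comes N7-C2, at the other alkyne carbon: the share of its change in bond order that N7-C2 has made at the transition state of the ethyl member, 31%, is smaller than that at the transition state of the oxazol-2-yl member, 37%. Within the ethyl member, N7-C2 and N1-C9 are about equally far along at the transition state of the ethyl member. As computed for the whole step, the reaction energy in electronic energy between the minima at the two ends of the path at ωB97M-V/def2-TZVP//B3LYP-D3(BJ)/def2-SVP in the gas phase for the ethyl member, -48.5 kcal/mol, is lower than that for the oxazol-2-yl member, -44.3 kcal/mol.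

The charges on the four atoms that take up the new bonds come next, beginning at the carbon that carries the group. At C9, the charge on C9 at the transition state of the ethyl member, -0.01 e, is more positive than that at the transition state of the oxazol-2-yl member, -0.07 e. At N1, the atom that joins C9, the charge on N1 at the transition state of the ethyl member, -0.26 e, and that at the transition state of the oxazol-2-yl member, -0.27 e, are about the same. At N7, the charge on N7 at the transition state of the ethyl member, -0.20 e, is more negative than that at the transition state of the oxazol-2-yl member, -0.16 e. At C2, the charge on C2 at the transition state of the oxazol-2-yl member, 0.02 e, is more positive than that at the transition state of the ethyl member, -0.05 e.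

Does the charge on C2 go along with the barrier in this pair?

In this pair the lower barrier in electronic energy above the complex of the two partners at ωB97M-V/def2-TZVP//B3LYP-D3(BJ)/def2-SVP in the gas phase goes with the more negative charge on C2 at the transition state.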